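A: Look at the bonds in `C[C@H:1]1[S:8][CH:4]=[C:3]1OC(F)(F)F>>C/[CH:1]=[C:3](\OC(F)(F)F)[CH:4]=[S:8]`. S8-C1 has to break, and no bond forms between atoms that start apart.

B: So there is nothing new to make?

A: There are changes of order to make: S8-C4 rises to a double bond, C3-C1 rises to a double bond, and C4-C3 drops to a single bond.

B: What carries those atoms in the reactant?

A: C1, S8, C4 and C3 form a four-membered ring, with a methyl group on C1 and a trifluoromethoxy group on C3. The product is an open chain with sulfur doubly bonded to C4 at one end. As drawn, from left to right, this step is a four-electron ring opening of a 2H-thiete.

B: At what level was the geometry found?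

A: The saddle point and the minima on both sides were optimised at B3LYP-D3(BJ)/def2-SVP in the gas phase. Every other level here is a single point on those structures.

B: Then two questions are open. How high is the barrier, and how far does that number differ from level to level? And where does the product lie relative to the reactant at each level?

A: For what comes next, unless the sentence names something else, read every energy as electronic energy at B3LYP-D3(BJ)/def2-SVP in the gas phase and every barrier as measured from the reactant at its lowest located minimum.

B: Give me the shifts, then the barriers. What does PBE0-D3(BJ)/def2-SVP do?

A: In electronic energy in the gas phase, the change from B3LYP-D3(BJ)/def2-SVP to PBE0-D3(BJ)/def2-SVP//B3LYP-D3(BJ)/def2-SVP raises the barrier, counted from the reactant at its lowest located minimum, by 4.0 kcal/mol.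

B: And ωB97X-D/def2-SVP?

A: In electronic energy in the gas phase, the change from B3LYP-D3(BJ)/def2-SVP to ωB97X-D/def2-SVP//B3LYP-D3(BJ)/def2-SVP raises the barrier, counted from the reactant at its lowest located minimum, by 5.8 kcal/mol.

B: What about ωB97X-D/def2-TZVP?

A: In electronic energy in the gas phase, the change from B3LYP-D3(BJ)/def2-SVP to ωB97X-D/def2-TZVP//B3LYP-D3(BJ)/def2-SVP raises the barrier, counted from the reactant at its lowest located minimum, by 6.7 kcal/mol.

B: That leaves ωB97M-V/def2-TZVP.

A: In electronic energy in the gas phase, the change from B3LYP-D3(BJ)/def2-SVP to ωB97M-V/def2-TZVP//B3LYP-D3(BJ)/def2-SVP raises the barrier, counted from the reactant at its lowest located minimum, by 6.4 kcal/mol.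

B: Now the barriers themselves, in that order, beginning at the level of the geometry.

A: The step starts from a 21.0 kcal/mol barrier in electronic energy above the reactant at its lowest located minimum at B3LYP-D3(BJ)/def2-SVP in the gas phase. Then comes a 25.0 kcal/mol barrier in electronic energy above the reactant at its lowest located minimum at PBE0-D3(BJ)/def2-SVP//B3LYP-D3(BJ)/def2-SVP in the gas phase. Next stands a 26.8 kcal/mol barrier in electronic energy above the reactant at its lowest located minimum at ωB97X-D/def2-SVP//B3LYP-D3(BJ)/def2-SVP in the gas phase. Beside it the calculation gives a 27.7 kcal/mol barrier in electronic energy above the reactant at its lowest located minimum at ωB97X-D/def2-TZVP//B3LYP-D3(BJ)/def2-SVP in the gas phase. The last entry is a 27.4 kcal/mol barrier in electronic energy above the reactant at its lowest located minimum at ωB97M-V/def2-TZVP//B3LYP-D3(BJ)/def2-SVP in the gas phase.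

B: And the far end of the step, with the open chain set against the four-membered ring?

A: Here the step begins with a reaction energy that comes to -8.6 kcal/mol in electronic energy between the reactant and the product, each at its lowest located minimum at B3LYP-D3(BJ)/def2-SVP in the gas phase. Then comes a reaction energy that comes to -3.6 kcal/mol in electronic energy between the reactant and the product, each at its lowest located minimum at PBE0-D3(BJ)/def2-SVP//B3LYP-D3(BJ)/def2-SVP in the gas phase. Next stands a reaction energy that comes to -3.8 kcal/mol in electronic energy between the reactant and the product, each at its lowest located minimum at ωB97X-D/def2-SVP//B3LYP-D3(BJ)/def2-SVP in the gas phase. Beside it there is a reaction energy that comes to -2.4 kcal/mol in electronic energy between the reactant and the product, each at its lowest located minimum at ωB97X-D/def2-TZVP//B3LYP-D3(BJ)/def2-SVP in the gas phase. The last entry is a reaction energy that comes to -2.8 kcal/mol in electronic energy between the reactant and the product, each at its lowest located minimum at ωB97M-V/def2-TZVP//B3LYP-D3(BJ)/def2-SVP in the gas phase.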